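`C[N+:8]([B-:2](F)(F)[CH2:6][C:3](c1ccccc1F)=[CH2:4])=[CH2:9]`

Boron B2 carries two fluorines and nitrogen N8 a methyl group in the step drawn as `C[N+:8]([B-:2](F)(F)[CH2:6][C:3](c1ccccc1F)=[CH2:4])=[CH2:9]>>C[N:8]([B:2](F)F)[CH2:9][CH2:4][C:3](c1ccccc1F)=[CH2:6]`. As drawn, from left to right, this step is a transfer of the allyl group from boron to the imine carbon within the adduct of an allylborane with an imine, over a ring of six, giving an aminoborane. In the reactant, B2 has four neighbours, the two fluorines, N8 and the methylene carbon C6, and it bears the formal negative charge. N8 bears the formal positive charge and is doubly bonded to C9, a terminal methylene carbon. C6 is bonded to C3, which carries a phenyl ring with a fluorine on the ring carbon next to the point of attachment. C3 is also doubly bonded to C4, a second terminal methylene carbon. One bond forms and one breaks: C4-C9 forms, joining the two terminal carbons, and C6-B2 breaks, parting the carbon chain from boron. N8-C9 drops to a single bond, C4-C3 drops to a single bond, and C3-C6 rises to a double bond. At the saddle point in the calculation, the six reacting atoms B2, C6, C3, C4, C9 and N8 form a ring with the boat shape. In the product `[CH2:6]=[C:3]([CH2:4][CH2:9][N:8](C)[B:2](F)F)c1ccccc1F`, B2 and N8 each have three neighbours and neither bears a formal charge; C6 is now the terminal methylene carbon on C3, and C4 and C9 are a chain of two methylene carbons between C3 and N8. Geometries from B3LYP-D3(BJ)/def2-SVP; on them electronic energies in the gas phase, barriers from the reactant at its lowest located minimum. 12.4 kcal/mol at B3LYP-D3(BJ)/def2-SVP, 16.9 kcal/mol at ωB97M-V/def2-TZVP: this step's barrier moves by +4.5 kcal/mol between the two. In its class 192 steps are computed alike, median move +3.8 kcal/mol; eight of ten moves range from +2.8 kcal/mol to +4.7 kcal/mol: this step lies inside that span. For a next step of this class computed alike: add the class's median to the barrier at B3LYP-D3(BJ)/def2-SVP and allow for 1.0 kcal/mol: in eight of ten or more of these steps the sum lay that near the barrier at ωB97M-V/def2-TZVP. Left as they are, this step's two barriers are 4.5 kcal/mol apart; the sum with the median, 16.2 kcal/mol, is 0.7 kcal/mol off, within the allowance. The 192 steps counted include this step.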